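`Fc1cc(F)cc([C:5]([C:4]2=[C:1]([CH3:7])CCC2)=[O:8])c1`

The bond to be made is H7-O8 and the bond to be broken is H7-C7, in the reaction as drawn: `Fc1cc(F)cc([C:5]([C:4]2=[C:1]([CH3:7])CCC2)=[O:8])c1>>Fc1cc(F)cc(/[C:5](=[C:4]2\CCC[C:1]2=[CH2:7])[OH:8])c1`. The step drawn here, read from left to right, is a [1,5] sigmatropic shift of hydrogen from a methyl group, cis to the carbonyl group, to the oxygen of an enone or enal, giving a dienol. The reactant is an aryl ketone. Its carbonyl carbon C5 is double-bonded to O8 and carries a phenyl ring and C4, a member of a five-membered carbocycle. The phenyl ring bears two fluorine atoms, each meta to C5. The ring double bond joins C4 to C1, and the other three ring positions are methylene groups. C1 bears the methyl carbon C7, and H7 is one of the three hydrogens of that group. The reacting atoms form a chain that runs C7, C1, C4, C5, O8, with H7 passing from one end of it to the other. Along this chain, C7-C1 rises to a double bond, C1-C4 drops to a single bond, C4-C5 rises to a double bond, and C5-O8 drops to a single bond. New in the dienol are a methylene end at C1, formed by C7 outside the ring, a double bond from the ring carbon C4 out to C5, and a hydroxyl group on C5, made up of O8 and H7. Both barriers are electronic energies in the gas phase, counted from the reactant at its lowest located minimum, on geometries from B3LYP-D3(BJ)/def2-SVP. This step's barrier reads 27.7 kcal/mol at B3LYP/def2-SVP and 28.0 kcal/mol at B3LYP-D3(BJ)/def2-SVP, a move by +0.3 kcal/mol. The median move among 225 steps of its class computed alike is -0.3 kcal/mol; eight of ten moves range from -0.6 kcal/mol to +0.2 kcal/mol: this step lies over the upper end of that span. Little comes from the class's median move, -0.3 kcal/mol, so look to the allowance; take the barrier at B3LYP/def2-SVP of a next step computed alike and add the median of its class; the barrier at B3LYP-D3(BJ)/def2-SVP should lie within 0.5 kcal/mol of that: no fewer than eight of ten counted steps lay within the allowance. By themselves this step's two barriers differ by 0.3 kcal/mol; the median puts the sum at 27.4 kcal/mol, a distance of 0.6 kcal/mol: outside the allowance; for this one step adding the median widens the miss. This step belongs to the 225 steps counted.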